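`O=[c:7]1[o:4][n:8][c:5](-[c:9]2ccccn2)[o:3]1>>O=[C:7]=[O:4].c1cc[c:9]([N:8]=[C:5]=[O:3])nc1`

`O=[c:7]1[o:4][n:8][c:5](-[c:9]2cc(F)cc(F)c2)[o:3]1>>O=[C:7]=[O:4].Fc1cc(F)c[c:9]([N:8]=[C:5]=[O:3])c1`

Each of the two reactions drawn here, read from left to right, is a loss of carbon dioxide from a dioxazolone to an isocyanate (the Lossen type).

In both the 2-pyridyl member and the 3,5-difluorophenyl member the reacting core is the same five-membered ring, closed through C7, O4, N8, C5 and O3. C7 carries an exocyclic carbonyl oxygen, O4 is bonded to N8, and N8 is drawn with a double bond to C5. Each molecule is a dioxazolone with a six-membered ring attached to C5 through C9. The bond changes are common to the two reactions. C9-N8 forms and C9-C5 breaks, so the ring carbon C9 exchanges C5 for N8 as its partner. N8-O4 breaks and C7-O3 breaks, which opens the five-membered ring in two places. C5-O3 rises to a double bond, and O4-C7 rises to a double bond. The one change between the members is the ring on C5. Its attachment atom C9 is itself a reacting atom, gaining one bond and losing another. In the 2-pyridyl member a ring nitrogen stands next to C9; in the 3,5-difluorophenyl member two fluorine atoms stand further off, each on a carbon separated from C9 by one ring carbon. Each reaction gives carbon dioxide, built from C7, O4 and the carbonyl oxygen, and an isocyanate in which C9 is bonded to N8.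

Which barrier is the lower is said only for gaps over 1.0 kcal/mol; the two barriers have the same kind of zero: the reactant at its lowest located minimum; electronic energy and the gas phase apply to every barrier here; each structure is the one optimised at B3LYP-D3(BJ)/def2-SVP, whatever the level of its energy.

For the 2-pyridyl member the barrier at B3LYP-D3(BJ)/def2-SVP is 41.5 kcal/mol, for the 3,5-difluorophenyl member it is 42.7 kcal/mol; between the two lies a gap of 1.2 kcal/mol, the 2-pyridyl member being the lower.

At ωB97M-V/def2-TZVP the barrier is 44.8 kcal/mol for the 2-pyridyl member and 45.1 kcal/mol for the 3,5-difluorophenyl member: the two lie 0.3 kcal/mol apart, too close to call.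

The 2-pyridyl member's barrier moves by +3.3 kcal/mol from B3LYP-D3(BJ)/def2-SVP to ωB97M-V/def2-TZVP, the 3,5-difluorophenyl member's by +2.4 kcal/mol; the gap between the two, counted as the 3,5-difluorophenyl member's barrier less the 2-pyridyl member's, changes from +1.2 kcal/mol to +0.3 kcal/mol, by 0.9 kcal/mol.

Across 269 counted pairs of 190 reactions in this class, barriers move by 3.3 kcal/mol in the median, gaps by 0.3 kcal/mol, each taken without its sign; in eight of ten pairs the gap moves by 0.7 kcal/mol at most; among the 63 pairs with a called gap at B3LYP-D3(BJ)/def2-SVP the order is the same at ωB97M-V/def2-TZVP for 34, the other way round for 1 and too close to call for 28; the count takes in this pair too.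

For a further pair of this class, the gap at B3LYP-D3(BJ)/def2-SVP stands for the gap at ωB97M-V/def2-TZVP, give or take 0.7 kcal/mol in eight cases of ten; against a gap's 0.3 kcal/mol, a barrier's own median move is 3.3 kcal/mol: twice as much or more; the 0.7 kcal/mol comes from the spread of the gaps' moves and says nothing of the error of either level.

With 0.9 kcal/mol, the move of this pair's gap lies beyond the allowance of 0.7 kcal/mol; and the order that is called at B3LYP-D3(BJ)/def2-SVP cannot be called at ωB97M-V/def2-TZVP.

How often such an estimate holds was counted on some computed cases of the class; for further cases it may hold less often.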